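In `COC(=O)[C:6]1=[C:9](C)[N:3](C)[C:7](=[O:2])[C:1]1=[O:10]>>COC(=O)[C:6](/[C:9](C)=[N:3]/C)=[C:1]=[O:10].[C-:7]#[O+:2]`, a methyl group sits on N3, a second methyl group on C9 and a methyl ester group on C6, while C7 carries O2 and C1 carries O10 as carbonyl oxygens. As drawn, from left to right, this step is a loss of carbon monoxide from a pyrrole-2,3-dione to an imidoylketene.

What is the molecule on the left? It is `COC(=O)[C:6]1=[C:9](C)[N:3](C)[C:7](=[O:2])[C:1]1=[O:10]`, a five-membered ring of N3, C7, C1, C6 and C9. The carbonyl carbons C7 and C1 are directly bonded, and a double bond joins C6 to C9. N3 has three carbon neighbours: C7, C9 and its methyl carbon.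

Which bonds are gone on the right, and which are new? N3-C7 and C7-C1 break, two bonds in all, and C7 ends up with O2 as its one partner. No pair of atoms that stands apart on the left is bonded on the right.

Which bonds between atoms that stay joined change as drawn? N3-C9 rises to a double bond. C1-C6 rises to a double bond. C6-C9 drops to a single bond. C7-O2 rises to a triple bond.

What stands on the right? The open chain `C/[N:3]=[C:9](\C)[C:6](=[C:1]=[O:10])C(=O)OC` is the imidoylketene: C1 now has C6 and O10 as its two neighbours, with a double bond to each. The other product, `[C-:7]#[O+:2]`, is carbon monoxide, with a formal negative charge on C7 and a formal positive charge on O2.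

The comparison is of electronic energies in the gas phase; the geometries come from B3LYP-D3(BJ)/def2-SVP and stay the same at both levels; a reaction energy is the difference between the separate, relaxed molecules of the two sides. For this step the calculation gives a reaction energy of 41.9 kcal/mol at B3LYP-D3(BJ)/def2-SVP and of 33.1 kcal/mol at B3LYP-D3(BJ)/def2-TZVP: the reaction energy shifts by -8.8 kcal/mol. Over 226 counted steps of this class, the same change of level shifts the reaction energy by -9.1 kcal/mol in the median, by -9.6 kcal/mol to -8.5 kcal/mol in eight of ten; among those counted, this step lies inside that span. As to a further step of the class, take 9.1 kcal/mol off the value at B3LYP-D3(BJ)/def2-SVP, and the result estimates that step's reaction energy at B3LYP-D3(BJ)/def2-TZVP, allowing 0.6 kcal/mol, as far as that span reaches from the median; such a margin covers the move from one level to the other and says nothing of the error left at the second. Applied to this step, the rule turns 41.9 kcal/mol into 32.8 kcal/mol (less 9.1 kcal/mol), where B3LYP-D3(BJ)/def2-TZVP gives 33.1 kcal/mol, a gap of 0.3 kcal/mol, inside the margin.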